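Question: in the step `C[CH:3]([NH2:7])[CH:1](N)[CH:4]=O>>C/[CH:3]=[CH:1]\N.O=[CH:4][NH2:7]`, which bonds change between the labelled atoms, and what barrier does the step carry? The reactant `C[CH:3]([NH2:7])[CH:1](N)[CH:4]=O` is an open-chain aldehyde of four carbons: C3 bears a methyl group, the amino nitrogen N7 and one hydrogen, its neighbour C1 bears a second amino group and one hydrogen, and C1 is joined to C4, the aldehyde carbon, which bears the oxygen and one hydrogen. A carbon-nitrogen bond forms, a carbon-carbon bond breaks, a carbon-nitrogen bond breaks and a carbon-carbon single bond becomes a double bond: this pattern the step shares with the other members of its class, steps that start from one molecule, all from two public data sets, all recomputed at one level. Of a structure only the changing bonds, and which of them have an atom in common, decide on membership; 10 non-hydrogen atoms is the largest member's size. One molecule gives two here, and they are `C/[CH:3]=[CH:1]\N`, an alkene with an amino group on one of its double-bond carbons, and `[NH2:7][CH:4]=O`, formamide. The nitrogen N7 changes partner: C3-N7 breaks and N7-C4 forms. The chain is cut at the aldehyde end, where C1-C4 breaks. C1-C3 rises to a double bond between the two carbons that have each lost a substituent. At the saddle point the reacting atoms N7, C3, C1 and C4 form a ring of four atoms. In the alkene, C3 now bears the methyl group and C1 the amino group, cis across the double bond as drawn; in formamide, C4 now bears N7 beside its oxygen and hydrogen. Both barriers count from the minimum at the reactant end of the path, at B3LYP-D3(BJ)/def2-SVP in the gas phase, with geometries and harmonic frequencies of that level; in this class one molecule passes through the saddle point. The zero-point energy is the vibrational energy left at absolute zero; the saddle point's share less the starting point's is added to the electronic barrier. This step's barrier is 55.2 kcal/mol in electronic energy and 53.6 kcal/mol with zero-point energy: a correction of -1.6 kcal/mol. Counted over 387 of the class's steps, the correction has a median of -2.6 kcal/mol; the middle four fifths reach from -3.4 kcal/mol to -1.6 kcal/mol; the step told here lies at the upper end of that range. An estimate for a further step of the class: its electronic barrier with 2.6 kcal/mol taken off, give or take 1.0 kcal/mol; at least four counted steps in five bear that out. On this step the rule predicts 52.6 kcal/mol, the calculation finds 53.6 kcal/mol, 1.0 kcal/mol away, inside the margin.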